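`C/[N:5]=[N+:8](\C)[N-:2]c1ccc(Br)cc1.[CH:6]#[CH:7]`

Reading the groups straight off the drawing: N5 carries a methyl group, N8 beside it carries a second methyl group, and N2 at the other end of the chain carries a para-bromophenyl ring. That is the molecule `C/[N:5]=[N+:8](\C)[N-:2]c1ccc(Br)cc1`, a row of three nitrogens, N5, N8 and N2, with one group on each. Its formal charges as drawn are plus on N8 and minus on N2, with N5 neutral. N5 is tied to N8 by a double bond, and N8 is tied to N2 by a single line.

The partner is ethyne, `[CH:6]#[CH:7]`: two carbons, C6 and C7, joined by a triple bond, each carrying one hydrogen. Neither carbon has a substituent, so the two ends of this molecule differ by their labels alone.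

In this one step, both ends of the nitrogen chain attach to ethyne. At the methyl end N5-C6 forms, and at the aryl end N2-C7 forms. In the same step N5-N8 drops to a single bond and C6-C7 drops to a double bond. As drawn, nothing breaks. The reacting atoms N5, N8, N2, C7 and C6 form a ring of five atoms at the transition state.

The product is `C[N:5]1[N:8](C)[N:2](c2ccc(Br)cc2)[CH:7]=[CH:6]1`, a neutral five-membered ring of three adjacent nitrogens and two carbons. Both formal charges are gone. One methyl group stays on N5, now bonded to C6. The other stays on N8, the middle nitrogen, between N5 and N2. The para-bromophenyl ring stays on N2, now bonded to C7, with its bromine untouched. C6 and C7 each keep their hydrogen and make up the double bond of the new ring.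

This reaction's class has a card, which rests on 36 reactions of our own computing; each is, as drawn, a 1,3-dipolar cycloaddition of an azimine to an alkyne, and has a path that joins its two ends; all of them pair an azimine with an internal alkyne or ethyne; the card was counted without this reaction, of which the same holds. A barrier counts from the separated molecules; all energies are electronic, at ωB97M-V/def2-TZVP//B3LYP-D3(BJ)/def2-SVP in the gas phase. From 8.0 kcal/mol to 21.5 kcal/mol run the middle eight tenths of the card's barriers; their median, 13.7 kcal/mol, is what the card estimates for this reaction. How far such an estimate carries, the members show: left out in turn and given the median of the others, they are missed by 3.5 kcal/mol on the mean; for 53% of them the estimate lies within two kcal/mol. This reaction's barrier from the calculation itself is 16.2 kcal/mol. This barrier lies inside the span in which eight of ten of the card's barriers lie. The estimate is 2.5 kcal/mol too low; this miss is smaller than the card's mean error, 3.5 kcal/mol. At the saddle point, for N5-C6 eight of ten of the card's reactions have 2.08 Å to 2.20 Å; their median, the estimate, is 2.16 Å, and the calculation gives 2.04 Å, 0.12 Å from it; for N2-C7 eight of ten of the card's reactions have 2.12 Å to 2.22 Å; their median, the estimate, is 2.19 Å, and the calculation gives 2.25 Å, 0.06 Å from it. To within 0.03 Å the estimate makes the two forming bonds equally long, whereas the calculation has N2-C7 as the longer. By how far its bonds have changed, this is an early transition state.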